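Student: How far does the barrier of this step differ from one level of theory to another?

Tutor: Let's begin with what the drawing itself tells us, before any energy comes in: `CCOC(=O)[C:6]#[N+:2][S-:3].C[C:8](C)=[CH:4]OC(F)(F)F>>CCOC(=O)[C:6]1=[N:2][S:3][C:8](C)(C)[C@@H:4]1OC(F)(F)F`. In the left-hand molecule, C6 carries the ester group and is joined by a triple bond to N2, and N2 in turn carries S3; the formal charges are plus on N2 and minus on S3. In the other molecule, C8 carries two methyl groups, and C4, its partner in the double bond, carries one hydrogen and the oxygen of the trifluoromethoxy group. The step drawn here, read from left to right, is a 1,3-dipolar cycloaddition of a nitrile sulfide to an alkene. In the drawing, two bonds form, C6-C4 and S3-C8. C4-C8 drops to a single bond, and C6-N2 is drawn as a double bond in the product. Reading round the product, C6, N2, S3, C8 and C4 make up a five-membered ring, with the ester group still on C6, the two methyl groups on C8 and the trifluoromethoxy group on C4.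

Now to your question. The saddle point and the minima on both sides were optimised at B3LYP-D3(BJ)/def2-SVP. Every other level we discuss is a single point on those geometries. Two questions are open. What does going to another level do to the barrier? And how high does the barrier stand at each level?

As a convention for all that comes, the level is B3LYP-D3(BJ)/def2-SVP in the gas phase and the energies are given in electronic energy, unless something else is named; a barrier is counted from the separated molecules.

Let us keep the functional of the geometry's own level and change the basis set, with two levels to look at. In electronic energy in the gas phase, the change from B3LYP-D3(BJ)/def2-SVP to B3LYP-D3(BJ)/6-31G(d)//B3LYP-D3(BJ)/def2-SVP moves the barrier, counted from the separated molecules, by 0.0 kcal/mol, which counts as about the same. Turning to the second basis set, in electronic energy in the gas phase, the change from B3LYP-D3(BJ)/def2-SVP to B3LYP-D3(BJ)/def2-TZVP//B3LYP-D3(BJ)/def2-SVP raises the barrier, counted from the separated molecules, by 5.1 kcal/mol.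

Now the functional differs as well, and each level names its basis set with it. Take three such levels in turn. With the next one, in electronic energy in the gas phase, the change from B3LYP-D3(BJ)/def2-SVP to M06-2X/def2-TZVP//B3LYP-D3(BJ)/def2-SVP raises the barrier, counted from the separated molecules, by 7.9 kcal/mol. Then, in electronic energy in the gas phase, the change from B3LYP-D3(BJ)/def2-SVP to PBE0-D3(BJ)/def2-SVP//B3LYP-D3(BJ)/def2-SVP moves the barrier, counted from the separated molecules, by 0.0 kcal/mol, which counts as about the same. To close the series, in electronic energy in the gas phase, the change from B3LYP-D3(BJ)/def2-SVP to ωB97X-D/6-311+G(d,p)//B3LYP-D3(BJ)/def2-SVP raises the barrier, counted from the separated molecules, by 6.5 kcal/mol.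

With the shifts in hand, the second question remains: how high is the barrier itself? The order of levels stays as before, with the geometry's own level at the head. With the saddle point and the minima on both sides kept as optimised at B3LYP-D3(BJ)/def2-SVP, the barrier in electronic energy above the separated molecules in the gas phase comes to 3.7 kcal/mol at B3LYP-D3(BJ)/def2-SVP, 3.7 kcal/mol at B3LYP-D3(BJ)/6-31G(d), 8.7 kcal/mol at B3LYP-D3(BJ)/def2-TZVP, 11.6 kcal/mol at M06-2X/def2-TZVP, 3.7 kcal/mol at PBE0-D3(BJ)/def2-SVP and 10.2 kcal/mol at ωB97X-D/6-311+G(d,p).

Your question was about the barrier, but the same levels also give an energy for the whole step. How does the product side stand against the starting side? The geometry's own level yields a -45.6 kcal/mol reaction energy in electronic energy between the separate, relaxed molecules of the two sides at B3LYP-D3(BJ)/def2-SVP in the gas phase. For the two other basis sets, the calculation has a -47.0 kcal/mol reaction energy in electronic energy between the separate, relaxed molecules of the two sides at B3LYP-D3(BJ)/6-31G(d)//B3LYP-D3(BJ)/def2-SVP in the gas phase. Beside it stands a -41.1 kcal/mol reaction energy in electronic energy between the separate, relaxed molecules of the two sides at B3LYP-D3(BJ)/def2-TZVP//B3LYP-D3(BJ)/def2-SVP in the gas phase. Next comes a -47.8 kcal/mol reaction energy in electronic energy between the separate, relaxed molecules of the two sides at M06-2X/def2-TZVP//B3LYP-D3(BJ)/def2-SVP in the gas phase. Then comes a -54.0 kcal/mol reaction energy in electronic energy between the separate, relaxed molecules of the two sides at PBE0-D3(BJ)/def2-SVP//B3LYP-D3(BJ)/def2-SVP in the gas phase. The series ends with a -50.3 kcal/mol reaction energy in electronic energy between the separate, relaxed molecules of the two sides at ωB97X-D/6-311+G(d,p)//B3LYP-D3(BJ)/def2-SVP in the gas phase.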